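`FC(F)(F)/[CH:3]=[CH:5]/[CH:1]=[CH2:7].N#CCOC(=O)[CH:9]=[CH2:4]>>N#CCOC(=O)[C@@H:9]1[C@@H:3](C(F)(F)F)[CH:5]=[CH:1][CH2:7][CH2:4]1`

`C/[CH:3]=[CH:5]/[CH:1]=[CH2:7].N#CCOC(=O)[CH:9]=[CH2:4]>>C[C@H:3]1[CH:5]=[CH:1][CH2:7][CH2:4][C@@H:9]1C(=O)OCC#N`

Read from left to right, both reactions drawn here are of one class: each is a Diels-Alder reaction.

One group on C3 of the diene is all that separates the two drawings: the trifluoromethyl member carries a trifluoromethyl group there, and the methyl member carries a methyl group. Everything else is common to both. Each diene is an open chain of four carbons, C7, C1, C5 and C3, with double bonds at C7-C1 and C5-C3, and C7 is a methylene end. The partner in both reactions is cyanomethyl acrylate: a carbon-carbon double bond, C4-C9, with a methylene end at C4 and the ester group on C9. The ester oxygen leads through a methylene to a cyano group.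

Two bonds form in each reaction, C7-C4 and C3-C9. C7-C1 drops to a single bond, C5-C3 drops to a single bond and C4-C9 drops to a single bond, while C1-C5 rises to a double bond. The changed group therefore sits directly on a reacting atom, C3, at one end of the new bond C3-C9, and the ester group sits at the other end of that bond. Each product is a cyclohexene, a ring of six carbons running C9, C3, C5, C1, C7, C4, with its double bond at C1-C5. The ester group stands on C9 and the changed group on the neighbouring ring carbon C3.

One set of geometries, from B3LYP-D3(BJ)/def2-SVP, serves both kinds of energy, and the harmonic frequencies come from there too; the level B3LYP-D3(BJ)/def2-SVP and the gas phase hold for every barrier here; a gap is called only where it is larger than 1.0 kcal/mol; the zero of both barriers is the separated molecules; 298.15 K and 1 atm, ideal gas, are the conditions of the free energies; from two separated molecules a barrier in free energy also counts the free motion that is lost when the two move as one at the saddle point, which the electronic energy leaves out. Each member's transition state is the exo one; the endo paths are not compared here.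

The trifluoromethyl member's barrier stands at 8.9 kcal/mol and the methyl member's at 6.1 kcal/mol in electronic energy: the methyl member has the lower one, by 2.8 kcal/mol.

For the trifluoromethyl member the barrier in free energy is 24.4 kcal/mol, for the methyl member it is 22.3 kcal/mol, a gap of 2.1 kcal/mol with the methyl member as the lower.

Between electronic energy and free energy the two barriers move by +15.5 kcal/mol (the trifluoromethyl member) and +16.2 kcal/mol (the methyl member); the gap between the two, counted as the methyl member's barrier less the trifluoromethyl member's, changes from -2.8 kcal/mol to -2.1 kcal/mol, by 0.7 kcal/mol.

Over 3,505 counted pairs, made of 3,749 reactions of this class, a single barrier moves by a median of 15.0 kcal/mol, the gap of a pair by a median of 0.3 kcal/mol, signs left aside; eight of ten gaps keep within 0.7 kcal/mol; where the gap is called in electronic energy, in 2,051 pairs, the order holds in free energy in 1,832, turns in 1 and is too close to call in 218; the count holds this pair too.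

For a further pair of this class, the gap in free energy is estimated as the gap in electronic energy, plus or minus 0.7 kcal/mol in eight cases of ten; against a gap's 0.3 kcal/mol, a barrier's own median move is 15.0 kcal/mol: twice as much or more; none of these numbers says how accurate the harmonic treatment is.

Worked on this pair: a move of 0.7 kcal/mol, within the 0.7 kcal/mol that eight of ten keep; the order of the two holds, with the methyl member the lower in electronic energy as in free energy.

How often such an estimate holds was counted on some computed cases of the class; for further cases it may hold less often.

B3LYP-D3(BJ)/def2-SVP puts the electronic barriers too low: on the same geometries ωB97M-V/def2-TZVP gives 16.9 kcal/mol for the trifluoromethyl member and 14.1 kcal/mol for the methyl member.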